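`[CH2:6]=[O+:2][O-:7].COc1cccc([CH:1]=[CH2:3])c1>>COc1cccc([CH:1]2[CH2:6][O:2][O:7][CH2:3]2)c1`

`[CH2:6]=[O+:2][O-:7].c1csc([CH:1]=[CH2:3])c1>>c1csc([CH:1]2[CH2:6][O:2][O:7][CH2:3]2)c1`

Taken from left to right as drawn, each of the two reactions is a 1,3-dipolar cycloaddition of a carbonyl oxide to an alkene.

Same in both: the left-hand side holds the carbonyl oxide, with C6 doubly bonded to O2, O7 singly bonded to O2, a formal positive charge on O2 and a formal negative charge on O7. Its partner, in the 3-methoxyphenyl member and in the 2-thienyl member alike, is an alkene with C1 doubly bonded to the methylene end C3. The right-hand side of each is one neutral molecule with a five-membered ring. That ring runs C1, C6, O2, O7, C3 and back to C1. Two bonds form: C6-C1 and O7-C3. C6-O2 drops to a single bond and C1-C3 drops to a single bond. The formal charges on O2 and O7 are gone on the right-hand side.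

The one changed group stands on C1, an atom whose bonds change: on the alkene carbon on the left-hand side, on a ring carbon on the right-hand side. In the 3-methoxyphenyl member it is a benzene ring, with the methoxy group further off, meta to the ring carbon attached to C1. In the 2-thienyl member it is a five-membered ring holding one sulfur atom. Its link to C1 is the ring carbon next to the sulfur.

The reaction energies compared are electronic ones, from the single level B3LYP-D3(BJ)/def2-SVP; structures are not part of the comparison: reactants and products are the gas-phase ones in both media; a reaction energy is, for both members, the difference between the separate, relaxed molecules of the two sides, left-hand side subtracted from right-hand side; lower means further towards the negative; at 1.0 kcal/mol or less apart, two reaction energies are too close to call.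

The 3-methoxyphenyl member has a reaction energy of -65.4 kcal/mol in the gas phase, the 2-thienyl member one of -63.0 kcal/mol: the 3-methoxyphenyl member is lower in reaction energy by 2.4 kcal/mol.

Taken in a conductor-like polarizable continuum model of toluene, the reaction energy is -62.8 kcal/mol in the 3-methoxyphenyl member's case and -60.8 kcal/mol in the 2-thienyl member's, so that the 3-methoxyphenyl member lies 2.0 kcal/mol lower.

The difference, the 2-thienyl member's reaction energy less the 3-methoxyphenyl member's, is itself a reaction energy: that of a formal exchange, the 2-thienyl member's reaction run forwards and the 3-methoxyphenyl member's run backwards.

Putting the conductor-like model of toluene in place of the gas phase shifts the 3-methoxyphenyl member's reaction energy by +2.6 kcal/mol and the 2-thienyl member's by +2.2 kcal/mol; the difference reads +2.4 kcal/mol in the gas phase and +2.0 kcal/mol in the conductor-like model of toluene and so changes by 0.4 kcal/mol.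

Within the class (196 counted pairs from 175 reactions), 0.3 kcal/mol is the median size of a difference's change, 2.3 kcal/mol that of a reaction energy's shift; in eight pairs out of ten the change is 0.6 kcal/mol or less; ranking is possible in the gas phase for 136 pairs: in the conductor-like model of toluene the ranking comes out the same in 130, opposite in none, too close to call in 6; this pair was itself counted for the class.

For one more pair from the class, the difference in the conductor-like model of toluene can be put equal to the one in the gas phase, a rule that is off by 0.6 kcal/mol or less eight times out of ten; in 130 of the 136 ranked pairs the lower member stays the same; a difference changes by 0.3 kcal/mol in the median, a reaction energy on its own shifts by 2.3 kcal/mol: at least twice as much; what is measured is the change of medium, not the error of the continuum model.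

For this pair the rule is off by 0.4 kcal/mol, a miss within the 0.6 kcal/mol that covers eight pairs in ten; the ranking is the same both times: the 3-methoxyphenyl member lies lower in the gas phase and in the conductor-like model of toluene.

How often such an estimate holds was counted on some computed cases of the class; for further cases it may hold less often.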